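The heavy atoms of the bonds to be made and broken carry their labels in the reaction as drawn, `Fc1cc(F)cc(C2([S@@H+:3][SiH2-:9])CC2)c1>>Fc1cc(F)cc(C2([S:3][SiH3:9])CC2)c1`: Si9-H3 is new on the right, and S3-H3 is gone.

As drawn, from left to right, this step is a shift of a hydrogen from sulfur to silicon in the Lewis adduct of a silylene with a single thiol molecule, the second half of the insertion into the S-H bond, computed in the gas phase.

The molecule on the left is built on a three-membered carbon ring. One ring carbon bears two substituents: a phenyl ring with a fluorine atom at each meta position, and the sulfur atom S3. This molecule has two formal charges, plus on S3 and minus on Si9, and is neutral overall. S3 has three bonds, one of them to H3, and is drawn as a stereocentre. Si9 has three bonds as well, two of them to hydrogen atoms, and it is directly bonded to S3, so H3 passes between adjacent atoms. The molecule on the right has the same atoms and no formal charge on any of them. Its Si9 has four bonds and bears three hydrogen atoms, the former H3 among them, which makes it a silyl group. Its S3 has two bonds and is drawn with no stereocentre. One molecule stands on each side of the arrow.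

In this class one molecule becomes another; everything here is at B3LYP-D3(BJ)/def2-SVP in the gas phase, the geometries and harmonic frequencies too; both reaction energies are differences between the reactant and the product, each at its lowest located minimum, product side less reactant side; each species counts as an ideal gas at 1 atm, 298.15 K; what is called the entropy term is minus the temperature times the change of entropy: plus where entropy is lost, minus where it is gained.

The electronic reaction energy of this step, -44.5 kcal/mol, becomes -43.6 kcal/mol in free energy: the correction amounts to +0.9 kcal/mol.

The number of molecules stays the same, so translation and nearly all rotation carry over: the entropy term alone comes to +0.4 kcal/mol; the remaining +0.5 kcal/mol of the correction comes from zero-point energy and thermal enthalpy.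

Over all 17,607 computed steps in which one molecule becomes another, whatever their class, none larger than 26 non-hydrogen atoms, +0.1 kcal/mol is the median correction, and from -1.6 kcal/mol to +3.1 kcal/mol lie four in five; for a step whose class is not counted, that gives the rule by the count of molecules: the electronic reaction energy as it stands, margin 3.0 kcal/mol.

Narrowed to this class (141 counted steps) the median correction is +1.3 kcal/mol and four in five fall between +0.5 kcal/mol and +2.2 kcal/mol; the step told here stands inside that range.

On a further step of the class the estimate of the reaction energy in free energy is its electronic reaction energy plus 1.3 kcal/mol, with a margin of 0.9 kcal/mol, that range's farthest reach from its median, which covers at least four in five of the counted steps; both margins are on the correction between the two kinds of energy, neither on the level's own error; 0.9 kcal/mol on a median correction of 1.3 kcal/mol: more than half: what the class adds for a further step is the direction of the correction more than a number.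

On this step the rule by the count of molecules adds nothing: -44.5 kcal/mol against -43.6 kcal/mol computed, 0.9 kcal/mol apart, inside the count's margin of 3.0 kcal/mol.

By the class's median, -44.5 kcal/mol plus 1.3 kcal/mol, the estimate for this step is -43.2 kcal/mol: a gap of 0.4 kcal/mol to the computed -43.6 kcal/mol, inside the class's margin of 0.9 kcal/mol; the nearer estimate is the class's.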